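`CS[C:1](=[S:2])[O:4][C:5](C)(CC(F)(F)F)[CH3:3]`

H3-S2, H3-C3 and C5-O4 are the bonds to look for in this reaction: `CS[C:1](=[S:2])[O:4][C:5](C)(CC(F)(F)F)[CH3:3]>>CS[C:1]([SH:2])=[O:4].C[C:5](CC(F)(F)F)=[CH2:3]`. The step drawn here, read from left to right, is a Chugaev elimination.

On the left stands a single molecule, the xanthate ester `CS[C:1](=[S:2])[O:4][C:5](C)([CH3:3])CC(F)(F)F`. C1 carries three heteroatoms: the thione sulfur S2, the sulfur of a methylthio group, and O4. O4 links C1 to C5. C5 bears a methyl group, a methylene that leads on to a trifluoromethyl group, and the methyl carbon C3, and C3 is the carbon that bears H3. On the right stand two molecules. In `CS[C:1](=[O:4])[SH:2]`, C1 is a carbonyl carbon, double-bonded to O4 and singly bonded to the methylthio sulfur and to S2, and S2 is a thiol sulfur bearing the former H3. The other product, `[CH2:3]=[C:5](C)CC(F)(F)F`, is an alkene with C3 as its methylene end, and its other alkene carbon, C5, bears the methyl group and the trifluoroethyl chain. One bond forms and two break. H3 passes from C3 to S2: the H3-S2 bond forms and H3-C3 breaks. C5-O4 breaks, which parts the alkene skeleton from O4. C3-C5 rises to a double bond. O4-C1 rises to a double bond. C1-S2 drops to a single bond.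

A reaction energy is the difference between the separate, relaxed molecules of the two sides; the geometries come from B3LYP-D3(BJ)/def2-SVP and stay the same at both levels; the energies are electronic, in the gas phase. This step's reaction energy reads 11.8 kcal/mol at M06-2X/def2-TZVP and 11.0 kcal/mol at ωB97M-V/def2-TZVP: a shift of -0.8 kcal/mol. In this class, with 224 steps counted, shifts run from -1.3 kcal/mol to -0.3 kcal/mol in eight cases of ten, with a median of -0.8 kcal/mol; this step is not among those counted; it lies inside that span. As to a further step of the class, the class's rule gives that step's reaction energy at ωB97M-V/def2-TZVP as the one at M06-2X/def2-TZVP less 0.8 kcal/mol, with a margin of 0.5 kcal/mol (how far that span reaches from its median); that margin is on the change of level alone; a margin of more than half the median (0.5 kcal/mol on 0.8 kcal/mol) leaves the sign of the shift settled in eight cases of ten and its size open between -1.3 kcal/mol and -0.3 kcal/mol: what carries over is which way, not how far. Worked on this step, 11.8 kcal/mol less 0.8 kcal/mol makes 11.0 kcal/mol: the value at ωB97M-V/def2-TZVP, to the tenth; taken over unchanged, the value at M06-2X/def2-TZVP would lie 0.8 kcal/mol from the one at ωB97M-V/def2-TZVP.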